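`N#CC[C:3]#[N+:1][S-:8].C[C:6]1=[CH:7]CCC1=O>>C[C@:6]12C(=O)CC[C@H:7]1[S:8][N:1]=[C:3]2CC#N`

`FC(F)[C:3]#[N+:1][S-:8].C[C:6]1=[CH:7]CCC1=O>>C[C@:6]12C(=O)CC[C@H:7]1[S:8][N:1]=[C:3]2C(F)F`

One class holds both reactions shown: taken from left to right as drawn, either one is a 1,3-dipolar cycloaddition of a nitrile sulfide to an alkene.

The single change between the two reactions is the group on C3: the cyanomethyl member carries a cyanomethyl group there, the difluoromethyl member a difluoromethyl group. On the left-hand side of each reaction stand two molecules. One is a nitrile sulfide, the chain C3, N1, S8, with a triple bond C3-N1, a formal positive charge on N1 and a formal negative charge on S8. The other, the same in both members, is a ketone with a five-membered ring. In it C6 bears a methyl group and is double-bonded to C7. On the right-hand side stands one bicyclic molecule, two five-membered rings sharing one bond, and the formal charges are gone. Two bonds form, C3-C6 and S8-C7, and they close the new ring of C3, N1, S8, C7 and C6. C6-C7 drops to a single bond and is the bond that the two rings share. C3-N1, triple on the left, is double on the right. The changed group sits directly on C3 on both sides: at the end of the chain on the left, and on a ring atom bonded to C6 and N1 on the right. In the cyanomethyl group a methylene carbon bonds to C3 and carries the cyano group; in the difluoromethyl group the carbon bonded to C3 carries both fluorine atoms.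

A difference of 1.0 kcal/mol or less is too close to call; above that, the lower reaction energy is the more negative or less positive one; structures are not part of the comparison: reactants and products are those optimised at B3LYP-D3(BJ)/def2-SVP for both levels; both reaction energies are defined alike: the difference between the separate, relaxed molecules of the two sides, with the left-hand side subtracted; the reaction energies compared are electronic ones, for the gas phase.

At M06-2X/def2-TZVP the cyanomethyl member shows a reaction energy of -47.5 kcal/mol, the difluoromethyl member one of -46.5 kcal/mol; neither is named as the lower, since 1.0 kcal/mol is too close to call.

Taken at ωB97M-V/def2-TZVP, the reaction energy is -53.6 kcal/mol in the cyanomethyl member's case and -52.5 kcal/mol in the difluoromethyl member's; the two differ by 1.1 kcal/mol, with the cyanomethyl member the lower.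

Run the difluoromethyl member's reaction forwards and the cyanomethyl member's backwards, on paper: the energy of that exchange is the difluoromethyl member's reaction energy less the cyanomethyl member's.

On going from M06-2X/def2-TZVP to ωB97M-V/def2-TZVP the reaction energy of the cyanomethyl member shifts by -6.1 kcal/mol, the one of the difluoromethyl member by -6.0 kcal/mol; that takes the difference from +1.0 kcal/mol to +1.1 kcal/mol: a change of 0.1 kcal/mol.

Within the class (1,131 counted pairs from 621 reactions), 0.4 kcal/mol is the median size of a difference's change, 6.0 kcal/mol that of a reaction energy's shift; in eight pairs out of ten the change is 0.8 kcal/mol or less; a lower member can be named at M06-2X/def2-TZVP in 890 pairs: at ωB97M-V/def2-TZVP the same member is lower in 823, the other in none, and the call is too close in 67; the pairs counted for the class include this pair.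

On a further pair from this class, the difference at M06-2X/def2-TZVP is kept as the estimate at ωB97M-V/def2-TZVP, with 0.8 kcal/mol either way covering eight cases out of ten; the ranking is kept in 823 of 890 ranked pairs; single reaction energies are shifted at least twice as much, 6.0 kcal/mol against 0.4 kcal/mol in the median; the counts compare one setting with the other and give no verdict on either level.

In this pair the difference changes by 0.1 kcal/mol, within the rule's 0.8 kcal/mol; and a ranking is possible at ωB97M-V/def2-TZVP (the cyanomethyl member lower) but not at M06-2X/def2-TZVP.

How often such an estimate holds was counted on some computed cases of the class; for further cases it may hold less often.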